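One bond has to be made and one has to be broken in `C=CO[C@H:1]([C:5]#[CH:9])[O:11][c:3]1[cH:7][cH:12][cH:10][cH:13][cH:4]1>>C=CO[CH:1]=[C:5]=[CH:9][C@H:7]1[C:3](=[O:11])[CH:4]=[CH:13][CH:10]=[CH:12]1`: C7-C9 forms and O11-C1 breaks. The step drawn here, read from left to right, is a propargyl Claisen-type [3,3]-sigmatropic rearrangement to an allene.

The reactant is built around C1, a stereocentre as drawn, which bears one hydrogen and three groups: a vinyloxy group, an ethynyl group made up of C5 and C9, and a phenoxy group whose oxygen is O11. Two oxygens thus sit on C1, an acetal carbon. C9 is the alkyne terminus and bears one hydrogen. O11 links C1 to C3 of the benzene ring, and the two ring neighbours of C3 are C7 and C4. The ring has no further substituent: C7, C12, C10, C13 and C4 each bear one hydrogen.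

Now follow the chain C7, C3, O11, C1, C5, C9. Its two ends are the atoms joined by the new bond, and the bond that breaks is the middle link of the chain. At the saddle point these six atoms form a ring, and bonds that change also lie outside it, in the carbon ring.

Along the chain, C3-O11 rises to a double bond, which is the carbonyl group of the product. C1-C5 rises to a double bond, and C5-C9, a triple bond in the reactant, drops to a double bond. C1, C5 and C9 therefore make up the allene of the product, with C5 as its central carbon and one hydrogen on each of its two end carbons. C7-C3 drops to a single bond.

In the carbon ring, C7-C12, C3-C4 and C10-C13 each drop to a single bond, while C12-C10 and C4-C13 each rise to a double bond. The ring is still a ring of six carbons, but it is now a cyclohexadienone, with its ketone at C3. C7 bears four single bonds, to C3, C12, C9 and a hydrogen, and it is the stereocentre of the product. The vinyloxy group stays on C1 throughout, now attached to an end of the allene.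

How far a bond has come means the share that it has made of its change in Wiberg bond order between the path's two ends; energies are electronic, at B3LYP-D3(BJ)/def2-SVP, in the gas phase, counted from the minimum at the reactant end of the path. The step has a barrier of 33.0 kcal/mol and a reaction energy of +9.7 kcal/mol. At the saddle point C7-C9 measures 2.15 Å (bond order 0.36) and O11-C1 measures 2.10 Å (bond order 0.27). There the two forming and breaking bonds have come 55% of their way on the mean; in its class, 120 steps computed alike, the median is 38% and eight of ten lie between 32% and 41%: this step lies over the upper end of that span. Cut in two at their median reaction energy, -24.9 kcal/mol, these steps part so: the more downhill half has its saddle points at a median of 37%, the other half at 40%: in this class the bonds have come less far at the saddle points of the more downhill steps; this step is of the less downhill half. From class to class: of the 87 classes computed alike, the third whose median reaction energies are the most downhill (-107.9 kcal/mol to -31.5 kcal/mol) has its classes' saddle points at a median of 27%, the middle third 39%, the third at the uphill end (-9.5 kcal/mol to +39.7 kcal/mol) 51%; this step's class, at -24.9 kcal/mol, is of the middle third; for related steps textbooks know this direction, the more downhill the earlier the saddle point, as the Hammond postulate. This step's barrier is better taken from ωB97M-V/def2-TZVP, which on the same geometries gives 41.5 kcal/mol.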